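`FC(F)(F)OC/[C:6](=[O+:4]/[O-:7])[CH2:3]OC(F)(F)F`

One bond has to be made and one broken in this step: H3-O7 forms and H3-C3 breaks. The reaction as drawn is `FC(F)(F)OC/[C:6](=[O+:4]/[O-:7])[CH2:3]OC(F)(F)F>>FC(F)(F)OC/[C:6]([O:4][OH:7])=[CH:3]\OC(F)(F)F`. As drawn, from left to right, this step is a 1,4-shift of a hydrogen from the syn alkyl group of a carbonyl oxide to its end oxygen.

In the reactant, C6 carries a double bond to O4, and O4 is joined to the terminal oxygen O7. O4 bears the formal positive charge and O7 the formal negative charge. C6 is bonded to O4 alone among the oxygens, and O7 is reached only through O4. C6 has two further neighbours, C3 and a methylene carbon, and each of these two carbons bears a trifluoromethoxy group. C3 holds H3 and a second hydrogen that carries no label. The chain C3, C6, O4, O7 links the carbon that gives up H3 to the oxygen that takes it, so the hydrogen moves within one molecule.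

On the product side, the former H3 stands on O7, C3 keeps its unnamed hydrogen and its trifluoromethoxy group, and O4 and O7 are still joined. The formal charges are gone. The drawing also shows that C3-C6 rises to a double bond and C6-O4 drops to a single bond.

The drawings settle which atoms move; the energies and distances along the way have to come from the calculation. Energies are given in electronic energy at B3LYP-D3(BJ)/def2-SVP in the gas phase, unless something else is named, and a barrier is counted from the minimum at the reactant end of the path. Bond orders are Wiberg bond orders in the IAO basis and charges are IAO charges.

The atoms to watch are H3 and its two neighbours on the way, C3 and O7. 24% into the stretch of the path in which the bonds change, the electronic energy at B3LYP-D3(BJ)/def2-SVP in the gas phase stands at 11.8 kcal/mol above the minimum at the reactant end of the path; H3-O7 is 1.59 Å long (bond order 0.18), H3-C3 is 1.19 Å long (0.70).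

Where does the transition state lie? The transition state lies at 38% of the stretch of the path in which the bonds change. How high does it stand? The climb comes out as a barrier in electronic energy above the minimum at the reactant end of the path at B3LYP-D3(BJ)/def2-SVP in the gas phase that comes to 15.6 kcal/mol, and alongside it stands a barrier in electronic energy above the minimum at the reactant end of the path at ωB97M-V/def2-TZVP//B3LYP-D3(BJ)/def2-SVP in the gas phase that comes to 15.4 kcal/mol. How far have the changing bonds come at that saddle point? Judged by how far the bond changes have come at the transition state, 43% on average (under 40% early, over 60% late), the transition state is central; the per cent of the stretch says where it lies on the way, which is another measure. The path has a single stage.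

Now H3 again, with O7 and C3. 73% into the stretch of the path in which the bonds change, the electronic energy at B3LYP-D3(BJ)/def2-SVP in the gas phase stands at 0.9 kcal/mol below the minimum at the reactant end of the path; H3-O7 is 1.00 Å long (bond order 0.75), H3-C3 is 1.77 Å long (0.09). The point at 73% of that stretch is not the path's end: its energy stands 17.9 kcal/mol above the minimum at the product end of the path. The step has a reaction energy in electronic energy between the minima at the two ends of the path at B3LYP-D3(BJ)/def2-SVP in the gas phase that comes to -18.8 kcal/mol.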